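Here is the step: `[Pd+:2](<-[OH:6][B-:5]1(OCCO1)[c:4]1ccc(F)cc1)(<-[P:1](C(C)C)(C(C)C)C(C)C)[c:3]1c2CC(C)(C)CCc2c(C(=O)NCc2c(OC(C)C)cccc2)s1>>[Pd:2]([c:4]1ccc(cc1)F)(<-[P:1](C(C)C)(C(C)C)C(C)C)(<-[OH:6][B:5]1OCCO1)[c:3]1c2CC(C)(CCc2c(s1)C(NCc1ccccc1OC(C)C)=O)C`. A neural network potential named OrbMol v2 gave both geometries and energies. Start at the fluorine and walk across the benzene ring to C4, the ring carbon that carries B5. Around B5 you find a five-membered glycol ester ring and the hydroxyl oxygen O6, four groups in all, and boron carries the formal negative charge. B5-O6 leads you on, for O6 gives both its electrons to Pd2, the cation at the centre. The metal also holds C3 of a thiophene, fused to a six-membered ring with two methyl groups on one carbon. Which phosphine sits on the metal? The phosphine is triisopropylphosphine, bound through P1. What kind of step is this? The step is a transmetalation from boron to palladium. Which bonds change? Pd2-C4 forms and C4-B5 breaks. C4 already touches Pd2 at the start, though the drawing shows no bond between the two. Only this step of the coupling was computed, starting from the bound boronate.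

A forecaster saw this drawing alone and read a square-planar complex in which the hydroxyl bridge already tied boron to the metal, leaving the step essentially intramolecular. Tetrahedral, anionic boron was thought to leave its bond to the aryl carbon electron-rich and already stretched, and the positive metal was thought to pull hard on that nucleophilic ring in the gas phase. Along the path the forecaster pictured the ipso carbon sliding from a loose contact into a true sigma bond, while boron relaxed towards a trigonal glycol ester still attached through O6. The phosphine and its isopropyl groups were judged to cost a little, but the pre-organised ring of palladium, oxygen, boron and carbon was thought to keep that cost modest. Ring strain and the lost arene contact were taken to set the barrier. The saddle was pictured as fairly early to central, with the forming bond already near its final length and the breaking bond stretched only in part.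

Now turn to the calculation. The measure is gas-phase electronic energy, from the first minimum, unless said otherwise. This step has a 14.7 kcal/mol barrier in electronic energy and a barrier of 15.0 kcal/mol in free energy at 298 K, low modes after Grimme. A single initial conformer lies behind the barrier. The guess for the barrier in electronic energy, 11.0 kcal/mol, lay 3.7 kcal/mol too low. What does the saddle look like? At the saddle point C4 stands opposite P1, and O6 opposite C3. At the transition state Pd2-C4 comes to 2.15 Å; it is 2.35 Å in the first minimum and 2.04 Å in the second minimum. The forecast of 2.20 Å for the forming bond at the transition state came out 0.05 Å too long. And the bond to boron? C4-B5 runs from 1.64 Å in the first minimum to 1.96 Å at the transition state. The guess of 1.85 Å for the breaking bond at the transition state proved 0.11 Å too short. B5-O6 stands at 1.47 Å in the transition state, against 1.57 Å in the first minimum and 1.39 Å in the second minimum. Pd2-O6 is 2.12 Å in the first minimum and 2.16 Å at the transition state. The angle P1-Pd2-C4 is 172° in the transition state and 178° in the second minimum. Pd2-P1 passes from 2.25 Å through 2.31 Å in the transition structure to 2.38 Å. Pd2-C3 is 1.97 Å at all three points. Where does the path end in energy? The end minus the start is 0.3 kcal/mol in electronic energy, too little to call one the lower, and in free energy at 298 K the end lies at 0.4 kcal/mol against the start. Where do these numbers come from at bottom? The potential imitates ωB97M-V/def2-TZVPD.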